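Two bonds have to be made in `[CH2:9]=[NH+:6][CH2-:5].CC(C)(C)[CH:1]=[CH2:3]>>CC(C)(C)[C@@H:1]1[CH2:5][NH:6][CH2:9][CH2:3]1`: C9-C3 and C5-C1. As drawn, from left to right, this step is a 1,3-dipolar cycloaddition of an azomethine ylide to an alkene. Nothing has to be broken outright. C9-N6 drops to a single bond, and C3-C1 drops to a single bond. N6-C5 is drawn as a single bond on both sides of the arrow.

The ylide `[CH2:9]=[NH+:6][CH2-:5]` is a chain of three atoms, C9, N6 and C5, and carries no group beyond hydrogen. C9 is a methylene carbon joined to N6 by a double bond. N6 bears one hydrogen and the formal positive charge. C5 is a methylene carbon that bears the formal negative charge and is joined to N6 by a single bond. The alkene `[CH2:3]=[CH:1]C(C)(C)C` has its double bond between C1 and C3. C3 is a bare methylene end with two hydrogens. C1 bears one hydrogen and a tert-butyl group, and among the five reacting atoms it alone carries a substituent other than hydrogen.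

The new bonds join the ends of the chain to the ends of the alkene: C9 goes to the methylene end C3, and C5 goes to C1, the carbon with the tert-butyl group. At the saddle point the reacting atoms form a ring of five atoms, and its shape is exo. The product `CC(C)(C)[C@H:1]1[CH2:3][CH2:9][NH:6][CH2:5]1` is a saturated ring of five atoms with one nitrogen in it, closed by C9-C3 and C5-C1. N6 is now a neutral amine nitrogen with its one hydrogen, and C1 is a stereocentre bearing hydrogen and the tert-butyl group.

Geometries from B3LYP-D3(BJ)/def2-SVP; on them electronic energies in the gas phase, barriers from the complex of the two partners. From the separated molecules this step's barrier at B3LYP-D3(BJ)/def2-SVP reads 0.0 kcal/mol; they first bind to a complex 7.7 kcal/mol below them, and from that complex the barriers here are counted. Keep basis-set superposition in mind: with a double-zeta basis, partners that sit close use each other's basis functions, so the complex and the saddle point both come out a few kcal/mol too low relative to the separated molecules. From B3LYP-D3(BJ)/def2-SVP to B3LYP-D3(BJ)/def2-TZVP this step's barrier goes from 7.7 kcal/mol to 8.4 kcal/mol: by +0.7 kcal/mol. In its class, 308 steps computed alike, the same change comes to +1.4 kcal/mol in the median and to between +0.8 kcal/mol and +1.9 kcal/mol in eight of ten: this step lies under the lower end of that span. What to allow for on a next step of this class computed alike: 0.6 kcal/mol around the barrier at B3LYP-D3(BJ)/def2-SVP with the class's median added, as in eight of ten or more of these steps. For this step the sum did not come within the allowance: 9.1 kcal/mol, 0.7 kcal/mol from its barrier at B3LYP-D3(BJ)/def2-TZVP; without the median added the miss is 0.7 kcal/mol; this step is itself among the 308 steps counted.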